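`COC[N:9]=[N+:6]=[N-:2].C[C:7]#[C:5]c1ncco1`

The azide nitrogen N9 carries a methoxymethyl group, bonded through its methylene carbon, and N2 stands at the free end of the three-nitrogen chain; the central N6 bears the formal positive charge and N2 the formal negative one. On the alkyne, C7 carries a methyl group and C5 carries an oxazole ring, joined through the ring carbon that lies between the ring's nitrogen and oxygen. The reaction as drawn is `COC[N:9]=[N+:6]=[N-:2].C[C:7]#[C:5]c1ncco1>>COC[n:9]1[n:6][n:2][c:5](-c2ncco2)[c:7]1C`. The step drawn here, read from left to right, is a 1,3-dipolar cycloaddition of an azide to an alkyne. Two new bonds form: N9-C7 joins the methoxymethyl-bearing end of the azide to the methyl-bearing alkyne carbon, and N2-C5 joins the free end of the azide to the oxazole-bearing carbon. The C7-C5 triple bond gives way to a ring bond, and the chain of N9, N6 and N2 becomes part of the ring. The product has a new five-membered triazole ring, with the methoxymethyl group on N9, the methyl group on C7 and the oxazole ring on C5. Electronic energies in the gas phase, barriers from the complex of the two partners; both levels on geometries from B3LYP-D3(BJ)/def2-SVP. From B3LYP-D3(BJ)/def2-SVP to ωB97M-V/def2-TZVP this step's barrier goes from 21.1 kcal/mol to 24.5 kcal/mol: by +3.4 kcal/mol. The class's own record, 34 steps computed alike: a median move of +3.9 kcal/mol, eight of ten from +3.1 kcal/mol to +5.0 kcal/mol: this step lies inside that span. For a next step computed alike expect the barrier at ωB97M-V/def2-TZVP within 1.1 kcal/mol of its barrier at B3LYP-D3(BJ)/def2-SVP plus the class's median: eight of ten or more of the counted steps lay inside. If nothing is added, this step's barrier at B3LYP-D3(BJ)/def2-SVP is 3.4 kcal/mol off the one at ωB97M-V/def2-TZVP; the class's median added gives a sum of 25.0 kcal/mol, 0.5 kcal/mol away: within the allowance. This step is one of the 34 steps counted.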